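Right, the structures come first. I have this step: `CC(C)(C)S[C:7]([O:1][CH2:3][CH:4]=[CH2:6])=[S:8]>>CC(C)(C)S[C:7](=[O:1])[S:8][CH2:6][CH:4]=[CH2:3]`. C7 is the centre of the left side. It carries three heteroatoms: O1, S8 and a second sulfur that bears the tert-butyl group. That second sulfur keeps its bonds as drawn. O1 carries the allyl chain, which runs from C3 through C4 to the terminal carbon C6. S8 is doubly bonded to C7 and has no other partner on the left side.

Now I go through the bonds. S8-C6 forms. O1-C3 breaks. C7-O1 rises to a double bond, and S8-C7 drops to a single bond. C3-C4 rises to a double bond, and C4-C6 drops to a single bond. As drawn, from left to right, this step is a [3,3] rearrangement of an O-allylic thiono compound to the S-allylic thiolo compound, drawn as one step. At the saddle point the reacting atoms form a ring of six atoms, in a chair.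

I have three questions. How high is that saddle point? What happens to the number when the kind of energy is switched? Where does the step end?

I fix my convention now. Unless something else is named, barriers are counted from the reactant at its lowest located minimum and given in electronic energy, in the gas phase, at ωB97M-V/def2-TZVP//B3LYP-D3(BJ)/def2-SVP. My baseline is a barrier that comes to 29.8 kcal/mol above the reactant at its lowest located minimum, in electronic energy at ωB97M-V/def2-TZVP//B3LYP-D3(BJ)/def2-SVP in the gas phase.

I go through the kinds of energy one at a time. Zero-point energy is the vibrational energy that a molecule keeps even in its lowest vibrational state. With that term included, I write down a barrier that comes to 28.6 kcal/mol above the reactant at its lowest located minimum, in electronic energy with zero-point energy at ωB97M-V/def2-TZVP//B3LYP-D3(BJ)/def2-SVP in the gas phase. Going from electronic energy to electronic energy with zero-point energy at B3LYP-D3(BJ)/def2-SVP in the gas phase lowers the barrier, counted from the reactant at its lowest located minimum, by 1.2 kcal/mol.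

Enthalpy is my next stop. Here I note a barrier that comes to 28.3 kcal/mol above the reactant at its lowest located minimum, in enthalpy at ωB97M-V/def2-TZVP//B3LYP-D3(BJ)/def2-SVP in the gas phase. Going from electronic energy to enthalpy at B3LYP-D3(BJ)/def2-SVP in the gas phase lowers the barrier, counted from the reactant at its lowest located minimum, by 1.5 kcal/mol.

Free energy comes after that, and I begin with the harmonic treatment. I record a barrier that comes to 29.7 kcal/mol above the reactant at its lowest located minimum, in free energy (harmonic, 1 atm) at ωB97M-V/def2-TZVP//B3LYP-D3(BJ)/def2-SVP in the gas phase. Going from electronic energy to free energy (harmonic, 1 atm) at B3LYP-D3(BJ)/def2-SVP in the gas phase moves the barrier, counted from the reactant at its lowest located minimum, by 0.1 kcal/mol: the two values count as about the same.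

I turn to the treatment of the low modes. This version of the free energy gives me a barrier that comes to 29.3 kcal/mol above the reactant at its lowest located minimum, in free energy (low modes after Grimme, 1 atm) at ωB97M-V/def2-TZVP//B3LYP-D3(BJ)/def2-SVP in the gas phase. Going from electronic energy to free energy (low modes after Grimme, 1 atm) at B3LYP-D3(BJ)/def2-SVP in the gas phase moves the barrier, counted from the reactant at its lowest located minimum, by 0.5 kcal/mol: the two values count as about the same.

The standard state is the last switch. For the harmonic free energy I now take a barrier that comes to 29.7 kcal/mol above the reactant at its lowest located minimum, in free energy (harmonic, 1 M) at ωB97M-V/def2-TZVP//B3LYP-D3(BJ)/def2-SVP in the gas phase. For the Grimme treatment I take a barrier that comes to 29.3 kcal/mol above the reactant at its lowest located minimum, in free energy (low modes after Grimme, 1 M) at ωB97M-V/def2-TZVP//B3LYP-D3(BJ)/def2-SVP in the gas phase.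

That leaves the end of the path, where O1 is doubly bonded to C7 and S8 holds the allyl chain. The step has a -12.3 kcal/mol reaction energy between the minima at the two ends of the path, in electronic energy at B3LYP-D3(BJ)/def2-SVP in the gas phase. It also has a -14.0 kcal/mol reaction energy between the minima at the two ends of the path, in electronic energy at ωB97M-V/def2-TZVP//B3LYP-D3(BJ)/def2-SVP in the gas phase.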